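`O=[C:4]1[CH:2]=[C:5](c2ccco2)[C@@H:3]1Cl`

Start with what sits on the four-membered ring as drawn. C4 is the carbonyl carbon, and C2 next to it carries one hydrogen. C5 carries the furyl group, and C3 carries the chlorine and one hydrogen. The reaction as drawn is `O=[C:4]1[CH:2]=[C:5](c2ccco2)[C@@H:3]1Cl>>O=[C:4]=[CH:2]/[C:5](c1ccco1)=[CH:3]/Cl`. As drawn, from left to right, this step is an electrocyclic ring opening of a cyclobutenone to a vinylketene. Reading the two sides against each other, C4-C3 breaks, C4-C2 rises to a double bond, C5-C3 rises to a double bond and C2-C5 drops to a single bond.

How hard should this be? The forecaster reasoned that the carbonyl would lower the energy of the transition state. It expected the furyl group to do little to the barrier, since that group would be conjugated on both sides. The forecaster judged that chlorine turning outward would give a lower barrier than chlorine turning inward. The forecaster argued that the relief of opening the four-membered ring would be largely cancelled by the cost of turning a normal carbonyl into a ketene. It expected extended conjugation to help the product. The forecaster concluded that the vinylketene should lie above the cyclobutenone.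

One convention first: energies are given in electronic energy at ωB97M-V/def2-TZVP//B3LYP-D3(BJ)/def2-SVP in the gas phase, unless something else is named, and a barrier is counted from the reactant at its lowest located minimum. The calculation gives this ring opening a 26.2 kcal/mol barrier in electronic energy above the reactant at its lowest located minimum at ωB97M-V/def2-TZVP//B3LYP-D3(BJ)/def2-SVP in the gas phase. The blind forecast of 28.0 kcal/mol for the barrier in electronic energy above the reactant at its lowest located minimum at ωB97M-V/def2-TZVP//B3LYP-D3(BJ)/def2-SVP in the gas phase lies 1.8 kcal/mol over the calculated value and counts as a hit.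

Where does the count begin? The path has a starting point of its own, and there the climb comes to a 26.2 kcal/mol barrier in electronic energy above the minimum at the reactant end of the path at ωB97M-V/def2-TZVP//B3LYP-D3(BJ)/def2-SVP in the gas phase.

Now change only the method used for the energy. With the saddle point and the minima on both sides kept as optimised at B3LYP-D3(BJ)/def2-SVP, the barrier in electronic energy above the reactant at its lowest located minimum in the gas phase comes to 22.8 kcal/mol at B3LYP-D3(BJ)/def2-SVP, 24.2 kcal/mol at B3LYP/6-31G(d), 23.7 kcal/mol at B3LYP-D3(BJ)/6-31G(d), 27.8 kcal/mol at ωB97X-D/def2-SVP and 26.2 kcal/mol at ωB97M-V/def2-TZVP. Taken one at a time, going from B3LYP-D3(BJ)/def2-SVP to B3LYP/6-31G(d)//B3LYP-D3(BJ)/def2-SVP, in electronic energy in the gas phase, raises the barrier, counted from the reactant at its lowest located minimum, by 1.4 kcal/mol. Next, going from B3LYP-D3(BJ)/def2-SVP to B3LYP-D3(BJ)/6-31G(d)//B3LYP-D3(BJ)/def2-SVP, in electronic energy in the gas phase, moves the barrier, counted from the reactant at its lowest located minimum, by 0.8 kcal/mol, which counts as about the same. Finally, going from B3LYP-D3(BJ)/def2-SVP to ωB97X-D/def2-SVP//B3LYP-D3(BJ)/def2-SVP, in electronic energy in the gas phase, raises the barrier, counted from the reactant at its lowest located minimum, by 5.0 kcal/mol.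

That leaves where the step leads. The opening has a 4.1 kcal/mol reaction energy in electronic energy between the minima at the two ends of the path at ωB97M-V/def2-TZVP//B3LYP-D3(BJ)/def2-SVP in the gas phase. The path also shows a 2.4 kcal/mol reaction energy in electronic energy between the minima at the two ends of the path at B3LYP-D3(BJ)/def2-SVP in the gas phase. The two sides show a 2.6 kcal/mol reaction energy in electronic energy between the separate, relaxed molecules of the two sides at ωB97M-V/def2-TZVP//B3LYP-D3(BJ)/def2-SVP in the gas phase. As for the energy of the whole step, the blind forecast of 6.0 kcal/mol for the reaction energy in electronic energy between the separate, relaxed molecules of the two sides at ωB97M-V/def2-TZVP//B3LYP-D3(BJ)/def2-SVP in the gas phase lies 3.4 kcal/mol over the calculated value.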